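In `[N-:3]=[N+:1]=[O:2].COC[CH:8]=[C:6](C)C>>COC[C@@H:8]1[N:3]=[N:1][O:2][C:6]1(C)C`, C8 of the alkene carries one hydrogen and a methoxymethyl group, C6 carries two methyl groups, and N3 and O2 are the two ends of the three-atom chain of the other molecule, with N1 at its centre.

As drawn, from left to right, this step is a 1,3-dipolar cycloaddition of nitrous oxide to an alkene.

What is each molecule? The left side holds nitrous oxide, drawn with a formal negative charge on N3 and a formal positive charge on N1, and an open-chain ether whose carbon-carbon double bond joins C8 and C6. The right side holds one neutral molecule with a ring of five atoms: C6, C8, N3, N1 and O2.

Which bonds are new? O2-C6 forms and N3-C8 forms, so the chain of nitrous oxide spans the two alkene carbons.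

Which bonds are lost? No pair of bonded atoms comes apart. C6-C8 drops to a single bond, and O2-N1 drops to a single bond.

What else does the product drawing show at these carbons? C8 is drawn as a stereocentre of one defined configuration, and C6, with its two methyl groups, is no stereocentre. The ether oxygen lies outside the ring, one methylene away from C8.

The geometries come from B3LYP-D3(BJ)/def2-SVP and stay the same at both levels; the comparison is of electronic energies in the gas phase; reaction energies are differences between the separate, relaxed molecules of the two sides.

This step's reaction energy is -13.9 kcal/mol at M06-2X/def2-TZVP and -16.3 kcal/mol at ωB97M-V/def2-TZVP: a shift of -2.4 kcal/mol.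

For this class (284 counted steps), the same change of level shifts the reaction energy by -2.3 kcal/mol in the median, by -2.9 kcal/mol to -1.8 kcal/mol in eight of ten; this step, one of those counted, lies inside that span.

Given a further step of the class, its reaction energy at M06-2X/def2-TZVP less 2.3 kcal/mol stands for the one at ωB97M-V/def2-TZVP, usually to within 0.6 kcal/mol, as far as that span reaches from the median; such a margin covers the move from one level to the other and says nothing of the error left at the second.

For this step the rule yields -13.9 kcal/mol less 2.3 kcal/mol, that is -16.2 kcal/mol, where ωB97M-V/def2-TZVP gives -16.3 kcal/mol; the difference, 0.1 kcal/mol, is inside the margin; the rule aside, 2.4 kcal/mol separates the value at M06-2X/def2-TZVP from the value at ωB97M-V/def2-TZVP.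

How often such an estimate holds was counted on some computed cases of the class; for further cases it may hold less often.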